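What can the drawings settle, and what can they leave open? Start with what stands on the reacting atoms. In `CC(=O)[N-:2][N+:4](C)=[CH2:3]` the negatively charged N2 carries an acetyl group and is bonded to the positively charged N4. N4 carries a methyl group, and C3 is a bare methylene end, double-bonded to N4. In `COC(=O)C[C:6]#[CH:9]` the triple bond joins C6 and C9. C6 bears a methylene group leading to a methyl ester, and C9 bears only a hydrogen.

Which end can meet which? Two pairings are possible, and each product as drawn holds a five-membered ring. On the substituted carbon at carbon path, `CC(=O)[N-:2][N+:4](C)=[CH2:3].COC(=O)C[C:6]#[CH:9]>>COC(=O)C[C:6]1=[CH:9][N:2](C(C)=O)[N:4](C)[CH2:3]1`, C3-C6 forms and N2-C9 forms. On the substituted carbon at nitrogen path, `CC(=O)[N-:2][N+:4](C)=[CH2:3].COC(=O)C[C:6]#[CH:9]>>COC(=O)C[C:6]1=[CH:9][CH2:3][N:4](C)[N:2]1C(C)=O`, the new bonds are C3-C9 and N2-C6. In both, C3-N4 drops to a single bond and C6-C9 drops to a double bond. The two products differ in their connections. In `COC(=O)C[C:6]1=[CH:9][N:2](C(C)=O)[N:4](C)[CH2:3]1` the carbon with the ester arm, C6, is bonded to C3, and C9 is bonded to N2. In `COC(=O)C[C:6]1=[CH:9][CH2:3][N:4](C)[N:2]1C(C)=O` C6 is bonded to N2, and C9 to C3.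

Can the drawings alone tell the two barriers apart? The forecaster reasoned that C3 was the softer end of the dipole and mistook it for the more nucleophilic end, which in an azomethine imine is the terminal nitrogen, N2. The forecaster reasoned, again mistakenly, that delocalisation into the acetyl group would leave N2 the less nucleophilic end, when it only tempers the nucleophilicity of N2. The forecaster assumed that C9 would have the larger frontier-orbital coefficient and would be the alkyne carbon easiest to approach. From these premises the forecaster judged that the contact of C3 with C9 would be the best-matched one. The forecaster expected that the substituted carbon at nitrogen path would have the lower barrier.

The level is ωB97M-V/def2-TZVP//B3LYP-D3(BJ)/def2-SVP in the gas phase, the energies are given in electronic energy and a barrier is counted from the separated molecules, unless something else is named. The blind forecast that the substituted carbon at nitrogen path would have the lower barrier does not hold: the barrier in electronic energy above the separated molecules at ωB97M-V/def2-TZVP//B3LYP-D3(BJ)/def2-SVP in the gas phase on the substituted carbon at nitrogen path, 11.7 kcal/mol, and that on the substituted carbon at carbon path, 11.1 kcal/mol, are about the same.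

Set side by side, the barrier in electronic energy above the separated molecules at ωB97M-V/def2-TZVP//B3LYP-D3(BJ)/def2-SVP in the gas phase of the substituted carbon at carbon path and that of the substituted carbon at nitrogen path lie 0.6 kcal/mol apart, which counts as about the same. The substituted carbon at carbon path and the substituted carbon at nitrogen path lie too close to name a winner.

Do the two transition states look alike, then? An answer needs a measure of how far each new bond has come, and here by bond order is meant the Wiberg bond order in the IAO basis, at B3LYP-D3(BJ)/def2-SVP. The transition state is early in both paths.

Take the substituted carbon at carbon path, and ask about each of its new bonds in turn. There C3-C6 has made 27% of its change in bond order at the transition state of the substituted carbon at carbon path, and N2-C9 has made 24% of its change in bond order. C3-C6 and N2-C9 are about equally far along at the transition state of the substituted carbon at carbon path. For the pair, the two forming bonds have made 25% of their change in bond order on average at the transition state of the substituted carbon at carbon path.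

The same question now goes to C3-C9 and N2-C6 on the other path. Here C3-C9 has made 37% of its change in bond order at the transition state of the substituted carbon at nitrogen path, and N2-C6 has made 20% of its change in bond order. At the transition state of the substituted carbon at nitrogen path, C3-C9 is further along than N2-C6. Across the pair, the two forming bonds have made 29% of their change in bond order on average at the transition state of the substituted carbon at nitrogen path.

How do the two paths stand when these shares are set next to each other? The mean share of their change in bond order that the two forming bonds have made at the transition state of the substituted carbon at nitrogen path, 29%, and that at the transition state of the substituted carbon at carbon path, 25%, are about the same. And how evenly does each pair of bonds move? The synchronicity at the transition state of the substituted carbon at carbon path, 0.93, is larger than that at the transition state of the substituted carbon at nitrogen path, 0.70.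

What of the far end of each path, the two products as drawn? The reaction energy in electronic energy between the separate, relaxed molecules of the two sides at ωB97M-V/def2-TZVP//B3LYP-D3(BJ)/def2-SVP in the gas phase on the substituted carbon at nitrogen path, -66.5 kcal/mol, and that on the substituted carbon at carbon path, -66.0 kcal/mol, are about the same.

One doubt remains: how far does the comparison of barriers hang on the method behind the energies? The method that supplied the geometries offers a second pair of barriers, and the barrier in electronic energy above the separated molecules at B3LYP-D3(BJ)/def2-SVP in the gas phase on the substituted carbon at nitrogen path, 4.2 kcal/mol, is lower than that on the substituted carbon at carbon path, 5.4 kcal/mol.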